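Two bonds are at stake in `Fc1c(c(F)cc(F)c1)-c1[c:4]([Cl:8])nc(c(=O)n1CC(C)C)-n1nccc1.[c:1]1(ccc(cc1)F)[O-:6]>>CC(Cn1c(=O)c(n[c:4](c1-c1c(cc(F)cc1F)F)[O:6][c:1]1ccc(cc1)F)-n1nccc1)C.[Cl-:8]`: C4-O6 forms and C4-Cl8 breaks. The substrate is built on a six-membered ring with two nitrogens and a carbonyl carbon. C4 is a carbon of that ring and bears Cl8. One ring nitrogen bears an isobutyl group and is bonded to the carbon that carries the trifluorophenyl ring, and that carbon is bonded to C4. The other ring nitrogen is bonded to C4 and to the carbon that carries the pyrazolyl group. In the 4-fluorophenoxide, the formal negative charge stands on O6, which is bonded to C1. In the products, O6 bridges C4 and C1, and the formal negative charge stands on Cl8 as chloride.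

The step is an attack by an anionic nucleophile on an aromatic carbon that bears a halogen.

What remains open is a height. How high is the saddle point between these two sides? Does one figure describe it, and what happens to that figure when the kind of energy or the zero of the count changes?

To fix a first figure, the scale is gas-phase electronic energy, from the isolated molecules, where nothing else is named. OrbMol v2 (a neural network potential) supplied geometries and energies. The saddle point of this step has a 6.1 kcal/mol barrier above the isolated molecules, in electronic energy. The path started from one starting conformer.

The next kind of energy on hand is free energy, with its low modes treated after Grimme. In that treatment each vibration's entropy lies between that of a harmonic oscillator and that of a free rotor, closer to the rotor the softer the vibration, while zero-point energy and enthalpy stay harmonic. The same saddle point then has a 20.5 kcal/mol barrier above the separate molecules, in free energy (298 K, 1 atm, low modes after Grimme). The barrier counted from the isolated molecules goes up by 14.4 kcal/mol as free energy takes the place of electronic energy.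

The zero is the other open choice, and the calculation holds a second one. With that zero the saddle point has a 27.1 kcal/mol barrier above the complex of both partners, in electronic energy. The electronic barrier is 21.0 kcal/mol higher from the complex of both partners than from the separate molecules. The second zero also gives the saddle point a 27.6 kcal/mol barrier above the complex of both partners, in free energy.

Where does the step lead? This step has a -26.2 kcal/mol reaction energy between the path's two minima, where the products remain together as one complex (a count from the complex of the reactants, not from the isolated molecules), in electronic energy. The potential approximates ωB97M-V with def2-TZVPD. A shift fitted to DFT on like steps lowered the energy of the saddle point by three tenths of a kcal/mol.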